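Take the labels in `COC(=O)[C:1](C)=[N+:6]=[N-:9].c1cc([C:2]#[CH:7])ccn1>>COC(=O)[C@@:1]1(C)[N:6]=[N:9][C:2](c2ccncc2)=[CH:7]1` and name what has to be made: two bonds form, C1-C7 and N9-C2. Nothing drawn breaks outright. C1-N6 drops to a single bond, and C7-C2 drops to a double bond. Look at the product and you find a five-membered ring of C1, N6, N9, C2 and C7, with the methyl and ester groups on C1 and the pyridine ring on C2. The step drawn here, read from left to right, is a 1,3-dipolar cycloaddition of a diazo compound to an alkyne.

So how high is the barrier? Careful: which barrier do you mean? Which kind of energy, which method, which medium? What follows is electronic energy at ωB97M-V/def2-TZVP on geometries from B3LYP-D3(BJ)/def2-SVP in the gas phase, with each barrier counted from the separated molecules, wherever nothing else is named. On that convention the calculation gives the step a 16.0 kcal/mol barrier above the separated molecules, in electronic energy at ωB97M-V/def2-TZVP//B3LYP-D3(BJ)/def2-SVP in the gas phase.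

Now walk through the kinds of energy, starting from that bare electronic value. Zero-point energy is the vibrational energy a molecule holds in its lowest vibrational state. Put it in and the saddle point stands at a 16.6 kcal/mol barrier above the separated molecules, in electronic energy with zero-point energy at ωB97M-V/def2-TZVP//B3LYP-D3(BJ)/def2-SVP in the gas phase.

What about enthalpy? Here the step has a 16.3 kcal/mol barrier above the separated molecules, in enthalpy at ωB97M-V/def2-TZVP//B3LYP-D3(BJ)/def2-SVP in the gas phase.

And free energy? The harmonic treatment brings a 28.6 kcal/mol barrier above the separated molecules, in free energy (harmonic, 1 atm) at ωB97M-V/def2-TZVP//B3LYP-D3(BJ)/def2-SVP in the gas phase.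

How do you treat the low modes? The treatment after Grimme gives a 30.0 kcal/mol barrier above the separated molecules, in free energy (low modes after Grimme, 1 atm) at ωB97M-V/def2-TZVP//B3LYP-D3(BJ)/def2-SVP in the gas phase.

One choice remains, the standard state. Harmonic modes on the new standard state give a 26.8 kcal/mol barrier above the separated molecules, in free energy (harmonic, 1 M) at ωB97M-V/def2-TZVP//B3LYP-D3(BJ)/def2-SVP in the gas phase. Grimme's low modes on that standard state give a 28.1 kcal/mol barrier above the separated molecules, in free energy (low modes after Grimme, 1 M) at ωB97M-V/def2-TZVP//B3LYP-D3(BJ)/def2-SVP in the gas phase.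

Now leave the kind of energy alone and change the method. Level after level on the same structures (the saddle point and the minima on both sides, from B3LYP-D3(BJ)/def2-SVP), the barrier in electronic energy above the separated molecules in the gas phase reads 12.5 kcal/mol at B3LYP-D3(BJ)/def2-SVP, 11.5 kcal/mol at PBE0-D3(BJ)/def2-SVP, 16.6 kcal/mol at ωB97X-D/6-311+G(d,p), 15.6 kcal/mol at ωB97X-D/def2-SVP and 16.0 kcal/mol at ωB97M-V/def2-TZVP. How far does one of these methods stand from the one that made the geometries? With B3LYP-D3(BJ)/def2-SVP as the reference, ωB97X-D/6-311+G(d,p)//B3LYP-D3(BJ)/def2-SVP gives a barrier, counted from the separated molecules, that is 4.1 kcal/mol higher, in electronic energy in the gas phase.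

What does a continuum medium do to the step? At B3LYP-D3(BJ)/def2-SVP, in electronic energy, the SMD (solvation model based on density) continuum model of toluene in place of the gas phase moves the barrier, counted from the separated molecules, by 0.0 kcal/mol: the two values count as about the same. Then swap the medium: at B3LYP-D3(BJ)/def2-SVP, in electronic energy, the SMD (solvation model based on density) continuum model of acetonitrile in place of the gas phase moves the barrier, counted from the separated molecules, by 0.3 kcal/mol: the two values count as about the same.

Where does the step lead? The step has a reaction energy that comes to -39.1 kcal/mol between the minima at the two ends of the path, in electronic energy at B3LYP-D3(BJ)/def2-SVP in the gas phase. The path shows a reaction energy that comes to -44.0 kcal/mol between the minima at the two ends of the path, in electronic energy at ωB97M-V/def2-TZVP//B3LYP-D3(BJ)/def2-SVP in the gas phase.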